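`N#C[C:7]1=[C:4](c2ccc(F)cc2)[C@@H:3]2O[C@H:2]1[CH:9]=[CH:1]2`

C7 carries the cyano group and C4 a fluorophenyl group, and these two carbons are joined by a ring double bond. C2 sits next to C7 and C3 next to C4; C2 and C3 are the bridgehead carbons, linked through the oxygen bridge. C2 is also bonded to C9 and C3 to C1, and C1 and C9 are doubly bonded. The reaction as drawn is `N#C[C:7]1=[C:4](c2ccc(F)cc2)[C@@H:3]2O[C@H:2]1[CH:9]=[CH:1]2>>N#C[C:7]#[C:4]c1ccc(F)cc1.o1[cH:3][cH:1][cH:9][cH:2]1`. As drawn, from left to right, this step is a retro-Diels-Alder loss of an alkyne from a 7-oxanorbornadiene to a furan. Two bonds break, C3-C4 and C2-C7. C4 and C7 end up triply bonded in the alkyne, and the ring that holds the oxygen remains as furan.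

From these structures the forecaster reasoned that the cyano group on C7 would polarize the alkyne fragment. Read in the direction of cycloaddition, the bond to C4 would be the more advanced at the transition state; read backward, C2-C7 should be the weaker bond and should break before C3-C4. The aryl group on C4 was thought to perturb the step only mildly, so the step should stay a single event through one transition state, with no intermediate. The forecaster expected a step close to thermoneutral, and such a step should have a central transition state, with both bonds stretched and neither broken. The forecaster judged the barrier from the moderate heating at which such oxanorbornadienes should fragment.

Energies are given in electronic energy at B3LYP-D3(BJ)/def2-SVP in the gas phase, unless something else is named, and a barrier is counted from the minimum at the reactant end of the path. By bond order is meant the Wiberg bond order in the IAO basis, by charge the IAO charge. The bonds to watch along the path are C3-C4 and C2-C7. At 3% of the stretch of the path in which the bonds change the electronic energy at B3LYP-D3(BJ)/def2-SVP in the gas phase is 9.6 kcal/mol above the minimum at the reactant end of the path, with C3-C4 at 1.63 Å (bond order 0.90), C2-C7 at 1.69 Å (0.85).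

Where does the transition state lie? The transition state lies at 45% of the stretch of the path in which the bonds change. The blind forecast that the transition state would be central does not hold: judged by how far the bond changes have come, the transition state is late. The climb to it comes out as a barrier of 39.9 kcal/mol in electronic energy above the minimum at the reactant end of the path at ωB97M-V/def2-TZVP//B3LYP-D3(BJ)/def2-SVP in the gas phase, and as a barrier of 33.1 kcal/mol in electronic energy above the minimum at the reactant end of the path at B3LYP-D3(BJ)/def2-SVP in the gas phase. The blind forecast of 30.0 kcal/mol for the barrier in electronic energy above the minimum at the reactant end of the path at B3LYP-D3(BJ)/def2-SVP in the gas phase came out 3.1 kcal/mol too low.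

Then the shape of the path: the blind forecast that the path would run in one stage holds: the path runs in one stage. On the sequence of the bond changes, the forecast that C2-C7 would change before C3-C4 along the path has the numbers leaning in its favour: they put C2-C7 slightly ahead, though not by enough on every measure for a firm call.

Back to C3-C4 and C2-C7: at 75% of the stretch of the path in which the bonds change the electronic energy at B3LYP-D3(BJ)/def2-SVP in the gas phase is 26.3 kcal/mol above the minimum at the reactant end of the path, with C3-C4 at 2.44 Å (bond order 0.12), C2-C7 at 2.57 Å (0.08). At 75% of that stretch the path is not yet at its end: the energy there lies 18.1 kcal/mol above the minimum at the product end of the path. The step has a reaction energy in electronic energy between the minima at the two ends of the path at B3LYP-D3(BJ)/def2-SVP in the gas phase that comes to 8.2 kcal/mol. At this level the step is more uphill than the nearly thermoneutral one that the forecaster expected.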